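Student: In `C=[CH:1][NH:3][CH:8](C)[NH:9]N>>[H]/[N:3]=[CH:8]\C.C=[CH:1][NH:9]N`, which bonds have to change, and how high is the hill?

Tutor: Let us read the drawing before anything else. The reactant is `C=[CH:1][NH:3][CH:8](C)[NH:9]N`. C8 is a saturated carbon that carries a methyl group, a hydrogen and two nitrogen atoms, N3 and N9. N3 bears a hydrogen and the vinyl group, whose inner carbon is C1. N9 bears a hydrogen and a terminal amino group. C1 holds its methylene partner on both sides of the arrow.

Now set reactant and products side by side. N9-C1 forms. N3-C1 breaks, and C8-N9 breaks as well. C8-N3 rises to a double bond, which gives the imine `[H]/[N:3]=[CH:8]\C`, and the other product is `C=[CH:1][NH:9]N`. The four reacting atoms C1, N3, C8 and N9 make a ring of four at the transition state.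

What would somebody say who had only these drawings? The forecaster reasoned that the lone pair on N3 pushes N9 off C8. It expected C8 to take on iminium character, helped by the methyl group and by N3, and it mistook N9 for a good leaving group, though an unprotonated hydrazine nitrogen is a poor one. The forecaster thought that the vinyl carbon is reluctant to be attacked, so the new bond to C1 should still be long and the old bond to C8 should be stretched. From this it concluded that the breaking C8-N9 bond would be further along than the forming N9-C1 bond. On the energy, the forecaster argued that a substitution at a vinylic carbon through a four-membered ring should be costly, and that the lone pairs should give some relief.

Now the geometry of the saddle point. The calculation gives N9-C1 at 1.57 Å and N3-C1 at 1.90 Å and C8-N9 at 1.54 Å at the transition state. For the forming bond, the forecast of 2.15 Å for N9-C1 came out 0.58 Å too long. For the bond from C8 to the hydrazine nitrogen, the forecast of 2.05 Å for C8-N9 came out 0.51 Å too long. Among the two breaking bonds, N3-C1 at the transition state, 1.90 Å, is longer than C8-N9, 1.54 Å.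

Lengths alone do not tell how much bonding is there, and for that we need bond orders. A word on what they mean: the charges are IAO charges and the bond orders are of Wiberg's kind, in the IAO basis, at B3LYP-D3(BJ)/def2-SVP on the data set's geometries. On how much each bond has changed: N9-C1 has made 68% of its change in bond order at the transition state, and C8-N9 has made 17% of its change in bond order. For the bond between N3 and the vinyl carbon, N3-C1 has made 57% of its change in bond order. On the comparison that had been ventured: the blind forecast that C8-N9 would be further along than N9-C1 at the transition state does not hold: at the transition state, N9-C1 is further along than C8-N9. The imine bond is the remaining one to ask about, and the calculation gives C8-N3 with a bond order of 1.09 at the transition state. Where does the charge sit in the ring? The calculation gives N3 with a charge of -0.61 e and C8 with a charge of 0.11 e. Over the whole ring, on average the three forming and breaking bonds stand at 47% of their change in bond order, and the saddle point is central.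

Only now the energies, with the convention stated once: unless something else is named, an energy here is an electronic energy at B3LYP-D3/TZVP in the gas phase, and a barrier is counted from the reactant as the data set optimised it on its own. The energies are the RGD1 data set's own, at B3LYP-D3/TZVP; the set assigned the saddle point to this reaction with a trained classifier and reports no path followed from it at a DFT level; bond orders and charges are ours, at B3LYP-D3(BJ)/def2-SVP on the data set's geometries. For the forward direction the calculation gives a 71.3 kcal/mol barrier in electronic energy at B3LYP-D3/TZVP in the gas phase (above the reactant as the data set optimised it on its own). On that figure, the blind forecast of 43.0 kcal/mol for the barrier in electronic energy at B3LYP-D3/TZVP in the gas phase (above the reactant as the data set optimised it on its own) came out 28.3 kcal/mol too low. Comparing the two sides, the calculation gives a reaction energy of 16.9 kcal/mol in electronic energy at B3LYP-D3/TZVP in the gas phase (between the molecules of the two sides, each as the data set optimised it on its own). For the way back from imine and vinyl hydrazine, it gives a reverse barrier of 54.4 kcal/mol in electronic energy at B3LYP-D3/TZVP in the gas phase (above the separate products, each as the data set optimised it on its own).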